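The question: when the two molecules of `C[N-:2][N+:5]#[C:1]c1ccccc1.c1coc([CH:3]=[O:9])n1>>C[N:2]1[N:5]=[C:1](c2ccccc2)[O:9][C@@H:3]1c1ncco1` combine, which bonds change, how high is the barrier, and where on the path does the transition state lie?

The reacting atoms form a ring of five atoms: C1, N5 and N2 from `C[N-:2][N+:5]#[C:1]c1ccccc1`, C3 and O9 from `[O:9]=[CH:3]c1ncco1`. In the first molecule a phenyl group sits on C1, a methyl group sits on N2, and N5 stands between them. C1 is drawn with a triple bond to N5, N5 carries the formal positive charge and N2 the formal negative charge. In the second molecule C3 is an aldehyde carbon: it bears one hydrogen, a double bond to O9, and a five-membered ring that holds one oxygen and one nitrogen.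

Joining the two molecules closes the ring through two new bonds, C1-O9 and N2-C3. In the product, `C[N:2]1[N:5]=[C:1](c2ccccc2)[O:9][C@@H:3]1c1ncco1`, O9-C3 drops to a single bond, C1-N5 is drawn as a double bond, and both formal charges are gone. C3 then carries O9, N2, one hydrogen and the five-membered ring. C1 is bonded to O9, N5 and the phenyl group, and N2 to N5, C3 and the methyl group. As drawn, from left to right, this step is a 1,3-dipolar cycloaddition of a nitrile imine to a carbonyl group.

The bonds are followed by their lengths and bond orders, and the path by its energy. The bond orders are of Wiberg's kind, in the IAO basis. The level is B3LYP-D3(BJ)/def2-SVP in the gas phase, the energies are given in electronic energy and a barrier is counted from the complex of the two partners, unless something else is named.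

The two atom pairs to read along the path are C1 with O9 and N2 with C3. At 1% of the stretch of the path in which the bonds change, the electronic energy at B3LYP-D3(BJ)/def2-SVP in the gas phase is 2.7 kcal/mol above the complex of the two partners, with C1-O9 at 2.75 Å (bond order 0.03), N2-C3 at 2.55 Å (0.09).

How high is the barrier? The calculation finds a barrier that comes to 7.4 kcal/mol in electronic energy above the complex of the two partners at B3LYP-D3(BJ)/def2-SVP in the gas phase. Beside it stands a barrier that comes to 5.9 kcal/mol in electronic energy above the complex of the two partners at ωB97M-V/def2-TZVP//B3LYP-D3(BJ)/def2-SVP in the gas phase.

Where does the transition state lie? 50% of the stretch of the path in which the bonds change lies before the transition state.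

What lengths and bond orders do C1-O9 and N2-C3 have at that place? At 50% of the stretch of the path in which the bonds change, the electronic energy at B3LYP-D3(BJ)/def2-SVP in the gas phase is 7.4 kcal/mol above the complex of the two partners, with C1-O9 at 2.16 Å (bond order 0.22), N2-C3 at 2.12 Å (0.32).

Is the transition state early or late? Early or late is judged here by the bond orders: on average the two forming bonds have come 27% of their way at the transition state (early under 40%, late over 60%), which makes it early; the place on the way, in per cent of the stretch, is a second measure.

The path has a single stage.

C1-O9 and N2-C3 are again the bonds to read at the next point. At 75% of the stretch of the path in which the bonds change, the electronic energy at B3LYP-D3(BJ)/def2-SVP in the gas phase is 4.1 kcal/mol below the complex of the two partners, with C1-O9 at 1.81 Å (bond order 0.62), N2-C3 at 1.81 Å (0.68). From the point at 75% of that stretch the energy has 38.5 kcal/mol yet to fall to the minimum at the product end of the path. The whole path carries a -42.6 kcal/mol reaction energy in electronic energy between the minima at the two ends of the path at B3LYP-D3(BJ)/def2-SVP in the gas phase. On the same geometries the more reliable ωB97M-V/def2-TZVP gives this step a reaction energy of -54.0 kcal/mol.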